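The step as drawn is `C(=O)(c1n[nH]nn1)Nc1cc(c[c:7]c1OC[CH:2]=[CH2:1])S(=O)(=O)N(C)C>>C(=O)(c1n[nH]nn1)Nc1cc(c[c:7]2[C@@H:2](COc12)[CH2:1])S(=O)(=O)N(C)C`. In the reactant, C7 is a ring carbon that carries the unpaired electron and no other substituent. One of its ring neighbours bears the oxygen of the allyloxy group. The other neighbour of that oxygen-bearing carbon holds the amide nitrogen, and the amide carbonyl carries the tetrazole ring. The ring carbon para to the oxygen-bearing one holds the dimethylsulfonamide group. In the chain, C2 is the inner alkene carbon, joined to the methylene next to oxygen, and C1 is the terminal alkene carbon. As drawn, the step is a five-membered ring closure by an aryl radical on an allyl group. As drawn, C2-C7 forms and C1-C2 drops to a single bond. In the product the unpaired electron sits on C1, and C2 is a stereocentre.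

What separates C2 and C7 in the transition state, and how does the alkene bond compare there with its length on either side? The new bond appears as C2-C7 at 2.31 Å at the saddle and C2-C7 at 1.52 Å at the path's product end. For the alkene bond, the optimised structures have C1-C2 measuring 1.32 Å in the path's first minimum, C1-C2 at 1.34 Å in the transition state and C1-C2 at 1.49 Å at the product end.

How high does the barrier lie, and where does the step finish in energy? The neural network potential OrbMol v2 yielded both energies and geometries. Here, the measure is gas-phase free energy (298 K and 1 atm, low modes treated after Grimme), from the minimum on the reactant side. The closure has a 4.5 kcal/mol barrier. For the step as a whole, the computation yields a reaction energy of -32.4 kcal/mol from start to end of the path. The path began from one initial conformer. The potential aims to copy ωB97M-V in def2-TZVPD.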